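`CCC(=O)[C:4]1=[CH:8][CH2:9][N:1]=[N:3][C@@H:2]1C`

The bonds that have to change, C9-N1, C2-N3, C9-C8, C4-C2, N3-N1 and C8-C4, all stand in this reaction: `CCC(=O)[C:4]1=[CH:8][CH2:9][N:1]=[N:3][C@@H:2]1C>>CCC(=O)/[C:4]([CH:8]=[CH2:9])=[CH:2]\C.[N:1]#[N:3]`. The step drawn here, read from left to right, is a retro-Diels-Alder loss of dinitrogen from a 3,6-dihydropyridazine to a diene.

What is the starting molecule? Walk round its ring with me and you meet six atoms: C4, C8, C9, N1, N3 and C2, and then C4 again. C4 and C8 share a carbon-carbon double bond. N1 and N3 share a nitrogen-nitrogen double bond. C9 and C2 are the saturated ring carbons, and each of them holds one ring nitrogen.

Which bonds break? Two of them: C9-N1 and C2-N3, the two carbon-nitrogen bonds of the ring. Is any bond made between atoms that were apart in the reactant? None is. Everything else you see is a change of order between atoms already joined. C9-C8 rises to a double bond. C4-C2 rises to a double bond. C8-C4 drops to a single bond. N3-N1 rises to a triple bond.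

Where does that leave the atoms? N1 and N3 depart as dinitrogen, `N#N`, and the ring is gone. The four carbons C9, C8, C4 and C2 stay linked in that order as the diene `[CH2:9]=[CH:8]/[C:4](=[CH:2]/C)C(=O)CC`, with its double bonds at C9-C8 and C4-C2 and a single bond at C8-C4 between them.

Now, what does this step carry at the reacting atoms? Start at C4, which bears a propanoyl group: the carbonyl carbon of a ketone sits directly on C4, and an ethyl group completes it. That group stays on C4 in the diene. C4 is bonded to C2, so the ketone group stands next to the carbon of one breaking bond. C2 itself bears a methyl group and one hydrogen, and it is drawn as a stereocentre in the reactant. What about the other end? C9 bears two hydrogens and no other group, and it ends up as the methylene end of the diene. C8, its neighbour, bears one hydrogen. N1 and N3 bear no substituent at all.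

Counted from the minimum at the reactant end of the path, the energies are electronic, at B3LYP-D3(BJ)/def2-SVP in the gas phase; how far a bond has come is measured by the share made of its change in Wiberg bond order from end to end of the path. The barrier comes to 7.7 kcal/mol, the reaction energy to -30.4 kcal/mol. At the saddle point C9-N1 measures 1.87 Å (bond order 0.56) and C2-N3 measures 1.78 Å (bond order 0.61). There the two breaking bonds have come 38% of their way on the mean; in its class, 274 steps computed alike, the median is 38% and eight of ten lie between 35% and 41%: this step lies inside that span. Up to a reaction energy of -31.5 kcal/mol, their median, these steps make up the more downhill half, with saddle points at a median of 38%; the other half at 39%: within a point of each other: in this class the two halves do not part; this step is of the less downhill half. Three classes computed alike, in the order of their median reaction energies, each with that median and with the median of how far the bonds have come at its saddle points: this step's own class, 274 steps: -31.5 kcal/mol, 38%; 2,117 steps of the kind a Claisen-type [3,3]-sigmatropic rearrangement of an allyl vinyl or allyl aryl ether, sulfide or amine: -16.3 kcal/mol, 44%; 54 steps of the kind an ester pyrolysis (syn elimination of an acid from a carboxylic or carbonic ester): +9.6 kcal/mol, 53%. Eight of ten or more of the steps of this step's class keep within 3 points of its median; allow for as much on a next step of the class.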